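Read the groups off the drawing with me: `CC/[N:6]=[N+:7](\C)[N-:9]C(C)=O.C[CH:8]=[CH2:2]>>CC[N:6]1[N:7](C)[N:9](C(C)=O)[C@@H:8](C)[CH2:2]1`. As drawn, from left to right, this step is a 1,3-dipolar cycloaddition of an azimine to an alkene. What sits on the azimine, `CC/[N:6]=[N+:7](\C)[N-:9]C(C)=O`? You have a chain of three nitrogens. N6 carries an ethyl group and is double-bonded to N7. N7, the middle atom, carries a methyl group and the formal positive charge. N9 carries an acetyl group and the formal negative charge. And the alkene? That is propene, `[CH2:2]=[CH:8]C`: C8 bears a methyl group and one hydrogen, while C2 is a methylene end with two hydrogens. Which bonds change? N6-C2 forms, joining the ethyl-bearing nitrogen to the methylene end of propene. N9-C8 forms, joining the acetyl-bearing nitrogen to the methyl-bearing carbon. N6-N7 drops to a single bond, and C2-C8 drops to a single bond. What is new in the product, `CC[N:6]1[CH2:2][C@H:8](C)[N:9](C(C)=O)[N:7]1C`? It has a five-membered ring of N6, N7, N9, C8 and C2, the formal charges are gone, and C8 is now a stereocentre. The two barriers told here count from the separated molecules; in this class two molecules meet at the saddle point; all at B3LYP-D3(BJ)/def2-SVP in the gas phase, the geometries and harmonic frequencies too. This step's numbers are for its endo transition state. At absolute zero the vibrations still hold energy, the zero-point energy; its change up to the saddle point corrects the electronic barrier. With zero-point energy the barrier of this step reads 9.7 kcal/mol, in electronic energy 7.6 kcal/mol: they differ by the correction, +2.1 kcal/mol. Counted over 198 of the class's steps, the correction has a median of +1.6 kcal/mol; the middle four fifths reach from +1.2 kcal/mol to +2.0 kcal/mol; the step told here lies over that range. A margin of 0.4 kcal/mol around the electronic barrier plus 1.6 kcal/mol took in at least four in five of these steps: keep it for a further step. This step's own sum, 9.2 kcal/mol, misses the computed 9.7 kcal/mol by 0.5 kcal/mol: outside the margin. With the geometries unchanged, a better level, ωB97M-V/def2-TZVP, gives this step an electronic barrier of 14.7 kcal/mol.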